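I start from the drawing: `C/C=C/[CH:7]=[CH:8]\[CH:5]=[CH:4]/[CH2:2]CC>>C/C=C/[CH2:7]/[CH:8]=[CH:5]\[CH:4]=[CH:2]\CC`. C2 is saturated and carries an ethyl group and H2. C7 carries a propenyl group. C4-C5 and C8-C7 are drawn double on the left, and C5-C8 joins them. I commit to the bond changes now. H2-C2 breaks and H2-C7 forms. C2-C4 rises to a double bond, and so does C5-C8. C4-C5 drops to a single bond, and so does C8-C7.

As drawn, from left to right, this step is a [1,5]-sigmatropic hydrogen shift.

How high should the climb be from the structures alone? The forecaster reasoned that the cis double bonds would bring C2 and C7 close enough for H2 to bridge them. It reasoned that the propenyl group on C7 would delocalize some electron density at the transition structure. It expected the secondary carbon C2 to help as well. The forecaster concluded that the barrier would sit somewhat below that of the unsubstituted parent.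

And where should the step end? The forecaster reasoned that a conjugated triene would give way to a conjugated diene plus an isolated alkene. It expected that loss of conjugation to cost energy. It judged the step to be uphill on balance.

Now I turn to the calculation. Barriers are counted from the reactant at its lowest located minimum; unless something else is named they are given in electronic energy, in the gas phase, at ωB97M-V/def2-TZVP//B3LYP-D3(BJ)/def2-SVP. The saddle point stands at a barrier in electronic energy above the reactant at its lowest located minimum at ωB97M-V/def2-TZVP//B3LYP-D3(BJ)/def2-SVP in the gas phase that comes to 42.4 kcal/mol. On the height of the climb: the blind forecast of 33.0 kcal/mol for the barrier in electronic energy above the reactant at its lowest located minimum at ωB97M-V/def2-TZVP//B3LYP-D3(BJ)/def2-SVP in the gas phase came out 9.4 kcal/mol too low.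

Next I change the level and leave the structures alone. Side by side, keeping the structures of the saddle point and of the minima on both sides as B3LYP-D3(BJ)/def2-SVP gave them, the barrier in electronic energy above the reactant at its lowest located minimum in the gas phase is 40.4 kcal/mol at B3LYP-D3(BJ)/def2-SVP, 42.6 kcal/mol at M06-2X/6-311+G(d,p), 41.2 kcal/mol at ωB97X-D/def2-SVP, 42.8 kcal/mol at ωB97X-D/def2-TZVP and 42.4 kcal/mol at ωB97M-V/def2-TZVP. I take the shifts one at a time.

Set against B3LYP-D3(BJ)/def2-SVP, M06-2X/6-311+G(d,p)//B3LYP-D3(BJ)/def2-SVP raises the barrier, counted from the reactant at its lowest located minimum, by 2.2 kcal/mol, both in electronic energy in the gas phase. Next, set against B3LYP-D3(BJ)/def2-SVP, ωB97X-D/def2-SVP//B3LYP-D3(BJ)/def2-SVP moves the barrier, counted from the reactant at its lowest located minimum, by 0.8 kcal/mol, which counts as about the same, both in electronic energy in the gas phase. Then, set against B3LYP-D3(BJ)/def2-SVP, ωB97X-D/def2-TZVP//B3LYP-D3(BJ)/def2-SVP raises the barrier, counted from the reactant at its lowest located minimum, by 2.4 kcal/mol, both in electronic energy in the gas phase.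

The surroundings of the molecule come last. I go through four continuum models in turn.

First, going from the gas phase to a conductor-like polarizable continuum model of toluene at B3LYP-D3(BJ)/def2-SVP, in electronic energy, moves the barrier, counted from the reactant at its lowest located minimum, by 0.4 kcal/mol, which counts as about the same. Second, going from the gas phase to the SMD (solvation model based on density) continuum model of toluene at B3LYP-D3(BJ)/def2-SVP, in electronic energy, moves the barrier, counted from the reactant at its lowest located minimum, by 0.6 kcal/mol, which counts as about the same. Third, going from the gas phase to a conductor-like polarizable continuum model of acetonitrile at B3LYP-D3(BJ)/def2-SVP, in electronic energy, moves the barrier, counted from the reactant at its lowest located minimum, by 0.8 kcal/mol, which counts as about the same. Fourth, going from the gas phase to the SMD (solvation model based on density) continuum model of acetonitrile at B3LYP-D3(BJ)/def2-SVP, in electronic energy, raises the barrier, counted from the reactant at its lowest located minimum, by 1.1 kcal/mol.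

That leaves the question of where the step leads.

The step shows a reaction energy in electronic energy between the minima at the two ends of the path at ωB97M-V/def2-TZVP//B3LYP-D3(BJ)/def2-SVP in the gas phase that comes to -1.0 kcal/mol. I also note a reaction energy in electronic energy between the minima at the two ends of the path at B3LYP-D3(BJ)/def2-SVP in the gas phase that comes to 0.8 kcal/mol. I then get a reaction energy in electronic energy between the separate, relaxed molecules of the two sides at ωB97M-V/def2-TZVP//B3LYP-D3(BJ)/def2-SVP in the gas phase that comes to 3.1 kcal/mol. The blind forecast of 3.0 kcal/mol for the reaction energy in electronic energy between the separate, relaxed molecules of the two sides at ωB97M-V/def2-TZVP//B3LYP-D3(BJ)/def2-SVP in the gas phase came out 0.1 kcal/mol too low, which counts as a hit.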